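Start with me at the reactant end of the path, where every bond still stands as drawn. Here is the whole step, with labels on the reacting atoms: `C[N+:1](C)(C)[N-:5][C:3](=[O:6])[c:4]1ccncc1>>C[N:1](C)C.c1c[c:4]([N:5]=[C:3]=[O:6])ccn1`. Read the left side first. N1 carries three methyl groups and a formal plus charge. Its neighbour N5 carries a formal minus charge, and N5 is joined to the carbonyl carbon C3, which holds O6. C3 is also joined to C4, and C4 belongs to the ring. That ring has six atoms, one of them a nitrogen.

As drawn, from left to right, this step is a Curtius-type rearrangement of an N-acyl aminimide, the carbon group passing from the acyl carbon to nitrogen as the tertiary amine leaves.

Now read the right side. You find trimethylamine, which is N1 with its three methyl groups, and you find the same ring, with N5 now standing on C4. In that second molecule, C3 sits between N5 and O6, with a double bond drawn to each. So three drawn connections are at stake: C4-N5 forms, C4-C3 breaks and N5-N1 breaks. In a separate sentence of its own, then, C3-N5 rises to a double bond. Three matters stay open for you: where the transition state lies, how high it stands, and in what order these bonds move.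

Two conventions apply to everything you read from here on. The level is B3LYP-D3(BJ)/def2-SVP in the gas phase and the energies are given in electronic energy, unless something else is named; a barrier is counted from the minimum at the reactant end of the path. The charges are IAO charges and the bond orders are of Wiberg's kind, in the IAO basis.

Keep your eye on N5, the atom where N5-N1 and C4-N5 meet. The point at 26% of the stretch of the path in which the bonds change has an electronic energy at B3LYP-D3(BJ)/def2-SVP in the gas phase of 29.5 kcal/mol above the minimum at the reactant end of the path, with 2.09 Å for C4-N5 (bond order 0.14), 1.58 Å for C4-C3 (0.79), 1.92 Å for N5-N1 (0.58).

Where does the transition state lie? The transition state comes at 43% of the stretch of the path in which the bonds change. How high is it? The calculation finds a 36.7 kcal/mol barrier at B3LYP-D3(BJ)/def2-SVP in the gas phase, in electronic energy, above the minimum at the reactant end of the path. Beside it stands a 40.5 kcal/mol barrier at ωB97M-V/def2-TZVP//B3LYP-D3(BJ)/def2-SVP in the gas phase, in electronic energy, above the minimum at the reactant end of the path. Is this saddle point early or late? Early or late is judged here by the bond orders: on average the three forming and breaking bonds have come 49% of their way at the transition state (early under 40%, late over 60%), which makes it central; the place on the way, in per cent of the stretch, is a second measure.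

Do the bonds change together or one after the other? Along the path C4-N5 lags behind N5-N1, and along the path C4-C3 lags behind N5-N1. And what about the two bonds at C4? Along the path C4-C3 and C4-N5 change together. Where on the stretch does each bond reach the middle of its change? N5-N1 has made half of its change by 32% of the stretch of the path in which the bonds change, C4-C3 has made half of its change by 49% of that stretch, and C4-N5 has made half of its change by 52% of that stretch.

Now return to C4, the atom passing between C3 and N5. The point at 50% of the stretch of the path in which the bonds change has an electronic energy at B3LYP-D3(BJ)/def2-SVP in the gas phase of 35.4 kcal/mol above the minimum at the reactant end of the path, with 1.81 Å for C4-N5 (bond order 0.50), 1.71 Å for C4-C3 (0.48), 2.24 Å for N5-N1 (0.17). The point at 50% of that stretch is not the path's end: its energy stands 62.5 kcal/mol above the minimum at the product end of the path. The step as a whole comes to a reaction energy of -27.1 kcal/mol at B3LYP-D3(BJ)/def2-SVP in the gas phase, in electronic energy, between the minima at the two ends of the path.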